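In `Clc1ccc(/[CH:1]=[S+:4]/[O-:6])cc1.OC[C:8]#[CH:7]>>OC[C:8]1=[CH:7][C@H:1](c2ccc(Cl)cc2)[S:4][O:6]1`, which bonds have to change, and what barrier does the calculation give for that step?

Two new bonds have to be made, C1-C7 and O6-C8. In the same step, C1-S4 drops to a single bond, and C7-C8, drawn as a triple bond in the alkyne, becomes a double bond. No bond has to be broken outright in the drawn reaction.

As drawn, from left to right, this step is a 1,3-dipolar cycloaddition of a sulfine (a thiocarbonyl oxide) to an alkyne.

Start with the sulfine. C1 bears one hydrogen and a phenyl ring with a chlorine at its para position, and a double bond joins it to S4. S4 is joined to O6 by a single bond. As drawn, S4 carries a formal positive charge and O6 a formal negative charge. The chain C1, S4, O6 has C1 and O6 at its two ends, and these are the two atoms of the sulfine that take up new bonds.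

Now the alkyne. C7 is its terminal carbon and bears one hydrogen. C8 is its inner carbon and bears a hydroxymethyl group, and the hydroxyl group of that substituent stays as drawn on both sides of the reaction. The hydrogen-bearing end of the alkyne therefore joins the aryl-bearing carbon of the sulfine, and the substituted end joins its oxygen.

What is new in the product is a five-membered ring of C1, C7, C8, O6 and S4, with a double bond between C7 and C8. C1 is a stereocentre bearing hydrogen, the aryl ring, S4 and C7, C8 bears O6 and the hydroxymethyl group, and S4 and O6 carry no formal charge.

Gas phase, electronic energies, barriers from the separated molecules; the geometries come from B3LYP-D3(BJ)/def2-SVP.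

The barrier of this step: 2.4 kcal/mol at B3LYP-D3(BJ)/def2-SVP; 13.4 kcal/mol at ωB97M-V/def2-TZVP; the move, +11.0 kcal/mol.

In its class, 511 steps computed alike, the same change comes to +10.6 kcal/mol in the median and to between +9.5 kcal/mol and +11.7 kcal/mol in eight of ten: this step lies inside that span.

For a next step of this class computed alike: add the class's median to the barrier at B3LYP-D3(BJ)/def2-SVP and allow for 1.1 kcal/mol: so near the sum came to the barrier at ωB97M-V/def2-TZVP in eight of ten or more of these steps.

This step's own sum, 13.0 kcal/mol, misses its barrier at ωB97M-V/def2-TZVP by 0.4 kcal/mol: within the allowance.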